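`O=[C:9]([C@H:4]1[N:8]([C:2](=[O:5])CC2CCOCC2)[CH2:7][CH2:6][CH2:3][CH2:1]1)Nc1noc(c1)C(C)(C)C`

The part that moves is the saturated six-membered ring C4-C1-C3-C6-C7-N8 in this molecule: `O=[C:9]([C@H:4]1[N:8]([C:2](=[O:5])CC2CCOCC2)[CH2:7][CH2:6][CH2:3][CH2:1]1)Nc1noc(c1)C(C)(C)C`. The step is a piperidine ring passing out of its chair. The ring atoms C1, C3, C6 and C7 are plain methylene groups with nothing on them, and all the decoration sits on the neighbouring pair C4 and N8. C4 is a stereocentre with one hydrogen, and it carries the carbonyl carbon C9. That carbonyl is a secondary amide, and its nitrogen leads out to an isoxazole ring, attached at the carbon beside the ring nitrogen, with a tert-butyl group at the carbon beside the ring oxygen. N8 is itself an amide nitrogen, acylated by C2, which holds O5 and a methylene arm ending in a tetrahydropyran ring, joined at the carbon opposite its oxygen. A neural network potential named OrbMol v2 yielded both geometries and energies. The drawing fixes the bonds and the configuration at C4, and the motion keeps all of them; start and end are drawn alike. What the drawing leaves open is shape. Which way does C9 point from C4 at the start? Is that chair the lower one of the pair? Where does the ring go when it leaves? How far does it pucker on the way? Does N8 stay flat, and does the amide on it turn out of line? And what does the step cost?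

The chair is the one in which C9 on C4 is axial. Whether this chair is the lower of the two was not computed. A chair stands at the start and a twist-boat at the end. At the saddle point the total pucker of the ring comes to 0.55 Å; it is 0.54 Å in the chair and 0.72 Å in the twist-boat. In the chair the sum of the three bond angles at N8 is about 360°, at the transition state 360°, in the twist-boat about 360°; at the saddle point the tilt about N8-C2, counted from flat, comes to about 5°. The potential stands in for ωB97M-V with def2-TZVPD. Now for the energy of the step, taken along that one path. The measure is gas-phase electronic energy, from the starting minimum. The ring climbs a 7.3 kcal/mol barrier. One initial conformer stands behind the barrier. The step ends 3.8 kcal/mol above its start, and the twist-boat faces a return barrier of 3.5 kcal/mol. The inverted chair lies beyond this step and was not calculated.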